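`C[Si:8](C)(C)[CH2:1][C:2](c1ccc(C#N)cc1)=[O:4]`

Si8 carries three methyl groups and sits on the methylene carbon C1, which is joined to the carbonyl carbon C2; C2 bears O4 and a benzene ring with a cyano group para to it. The step as drawn is `C[Si:8](C)(C)[CH2:1][C:2](c1ccc(C#N)cc1)=[O:4]>>C[Si:8](C)(C)[O:4][C:2](c1ccc(C#N)cc1)=[CH2:1]`. The step drawn here, read from left to right, is a 1,3-shift of a silyl group from carbon to oxygen. Si8-O4 forms and Si8-C1 breaks, while in the drawn structures C1-C2 rises to a double bond and C2-O4 drops to a single bond.

The forecaster expected Si8-O4 to change before Si8-C1, since silicon should readily expand its coordination and the carbonyl oxygen should be a good donor toward it. The forecaster argued that the stable product would pull the saddle point toward the reactant side, but that the ring of reacting atoms would force both bond changes to be substantially advanced there. The forecaster concluded that the transition state would be central. The forecaster assumed that the path would run as a single passage over one saddle with no intermediate, since the pentacoordinate silicon arrangement should be a transition state and no minimum. The forecaster judged the height of the barrier by setting the cost of the ring of reacting atoms against the silicon-oxygen interaction and the cyano group, which should stabilise the partial enolate character.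

Unless something else is named, an energy here is an electronic energy at B3LYP-D3(BJ)/def2-SVP in the gas phase, and a barrier is counted from the minimum at the reactant end of the path. The bond orders are of Wiberg's kind, in the IAO basis. For Si8-O4 and Si8-C1, at 23% of the stretch of the path in which the bonds change the electronic energy at B3LYP-D3(BJ)/def2-SVP in the gas phase is 23.3 kcal/mol above the minimum at the reactant end of the path, with Si8-O4 at 2.25 Å (bond order 0.16), Si8-C1 at 2.03 Å (0.70).

Where along this stretch does the transition state lie? The transition state lies at 53% of the stretch of the path in which the bonds change.

How high is the saddle point? The calculation gives a 30.5 kcal/mol barrier in electronic energy above the minimum at the reactant end of the path at ωB97M-V/def2-TZVP//B3LYP-D3(BJ)/def2-SVP in the gas phase. The path itself has a 34.0 kcal/mol barrier in electronic energy above the minimum at the reactant end of the path at B3LYP-D3(BJ)/def2-SVP in the gas phase. The blind forecast of 26.0 kcal/mol for the barrier in electronic energy above the minimum at the reactant end of the path at B3LYP-D3(BJ)/def2-SVP in the gas phase was 8.0 kcal/mol too low.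

Do Si8-O4 and Si8-C1 change together or one after the other? Si8-O4 is half changed at 52% of the stretch of the path in which the bonds change, and Si8-C1 is half changed at 50% of that stretch. Si8-C1 and Si8-O4 are about equally far along at the transition state. The blind forecast that Si8-O4 would change before Si8-C1 along the path stays open: the calculation does not settle it.

As for the place of the saddle point, the blind forecast that the transition state would be central holds: the two forming and breaking bonds have made 54% of their change in bond order at the transition state, on average: by that measure (under 40% early, over 60% late) it is central; where it lies on the way, in per cent of the stretch, is another measure. The blind forecast that the path would run in one stage holds: the path has a single stage.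

For Si8-O4 and Si8-C1 once more, at 100% of the stretch of the path in which the bonds change the electronic energy at B3LYP-D3(BJ)/def2-SVP in the gas phase is 14.3 kcal/mol above the minimum at the reactant end of the path, with Si8-O4 at 1.77 Å (bond order 0.67), Si8-C1 at 2.79 Å (0.03). The point at 100% of that stretch is not the path's end: its energy stands 21.9 kcal/mol above the minimum at the product end of the path. The step has a reaction energy of -7.6 kcal/mol in electronic energy between the minima at the two ends of the path at B3LYP-D3(BJ)/def2-SVP in the gas phase.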